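Take a look at the step on the board: `FC(F)(F)CO[C@:5]([NH+:4]1CCCC1)(C[C@H](Nc1c(cnc(-c2c[nH]c3ncc(F)cc32)n1)F)C(C)(C(F)(F)F)C)[O-:7].c1[c:6]([nH:3]ccc1)=[O:1]>>C1CCC[N:4]1[C@@:5](OCC(F)(F)F)(C[C@H](Nc1nc(-c2c3cc(F)cnc3[nH]c2)ncc1F)C(C)(C)C(F)(F)F)[OH:7].[OH:1][c:6]1cccc[n:3]1`. What is the first thought on seeing it? The forecaster thought that the pyridone would hand one proton to the alkoxide oxygen and take another from the ammonium nitrogen. What happens here is a proton relay by way of 2-pyridone that turns a zwitterionic tetrahedral adduct into the neutral form.

Read the drawing with me. In the substrate, C5 carries O7 with its negative charge, a trifluoroethoxy group and N4, which bears H4 and a positive charge inside a five-membered ring. In the pyridone, N3 bears H3 and C6 bears O1. So which bonds change? O7-H3 forms and H4-O1 forms, while N4-H4 breaks and N3-H3 breaks. Each partner gives up one proton and receives one.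

What can you make of that with nothing but the structures? The forecaster reasoned that separated charges should be very costly in the gas phase. It argued that charge neutralisation should drive both proton motions in a single concerted, asynchronous step. The forecaster reasoned that the barrier should mainly reflect a slight reorganisation of the contacts between the two molecules. And the two transfers? It judged the alkoxide a stronger base than the pyridone anion. The transfer of H3 to O7 was expected to be the further advanced of the two. At the transition state, N3-H3 should be clearly stretched past a normal length. The forecaster thought that the ammonium should be a good acid. It thought that O1 should gain basicity as soon as N3 had lost its proton. H4 was expected to stay nearer N4, and the H4-O1 contact should be a short contact rather than a finished bond.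

Now for the calculation. Behind energies and structures stands the neural network potential OrbMol v2. The scale is gas-phase electronic energy, from the starting minimum; in that minimum the molecules lie together as one complex.

How high is the climb? The computation returns a 5.6 kcal/mol barrier. The blind guess of 3.0 kcal/mol for the barrier came out 2.6 kcal/mol too low. For the balance of the whole step, you get a reaction energy of -0.1 kcal/mol from the first minimum to the last, where the products stay together as one complex. The barrier is counted from a single arrangement and conformer of the partners, and a lower one may exist.

What do the proton positions look like? Begin with the pyridone's proton. The reactant has N3-H3 measuring 1.05 Å at the path's start, and the saddle point has an N3-H3 separation of 1.36 Å at the saddle. The forecast of 1.25 Å for N3-H3 turned out 0.11 Å too short. And on the other side of H3? The optimised saddle point shows O7-H3 of length 1.14 Å in the transition state, and the product has an O7-H3 separation of 1.00 Å at the product end.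

How far has each bond changed at the transition state? Bond orders are Wiberg values, taken from GFN2-xTB. For H3, the transition state shows a bond order of 0.52 for O7-H3 at the saddle and a bond order of 0.35 for N3-H3. For H4, you read a bond order of 0.64 for N4-H4 and a bond order of 0.25 for H4-O1. Beside these stand a bond order of 1.12 for C5-O7 and a bond order of 1.35 for O1-C6.

Next, the ammonium proton. The reactant has N4-H4 measuring 1.05 Å in the path's first minimum, and the transition state has an N4-H4 distance of 1.13 Å at the transition state. N3-H3 in the transition state, 1.36 Å, is longer than N4-H4, 1.13 Å. Last comes the bond to the pyridone oxygen. The product has H4-O1 measuring 1.01 Å at the path's end, and the transition state has H4-O1 of length 1.41 Å at the saddle point. The guess of 1.45 Å for H4-O1 ended up 0.04 Å too long. The potential aims to copy ωB97M-V with def2-TZVPD. A correction fitted to DFT on steps of this kind lowered the energy of the saddle point by three tenths of a kcal/mol. Zero-point energy is left out of the electronic energies, and a hydrogen moves in this step.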